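Which bonds have to be made and broken in `[CH:3]#[N+:4][S-:6].c1csc([CH:5]=[O:7])c1>>c1csc([C@H:5]2[S:6][N:4]=[CH:3][O:7]2)c1`?

As drawn, from left to right, this step is a 1,3-dipolar cycloaddition of a nitrile sulfide to a carbonyl group.

Two bonds form, C3-O7 and S6-C5. Neither side loses a bond outright: C3-N4 drops from a triple to a double bond, and O7-C5 drops to a single bond.

What are the two molecules on the left? One, `[CH:3]#[N+:4][S-:6]`, is the nitrile sulfide, a chain of three heavy atoms: C3 at one end, carrying one hydrogen, N4 in the middle with a formal positive charge, and S6 at the other end with a formal negative charge. The other, `[O:7]=[CH:5]c1cccs1`, is an aldehyde. C5 is its carbonyl carbon and O7 its carbonyl oxygen. The substituent on C5 is a thiophene ring, joined through a ring carbon next to the ring sulfur, and C5 also carries one hydrogen.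

Which end of the chain meets which atom of the carbonyl group? C3 meets the oxygen O7, and the sulfur S6 meets the carbon C5.

What stands on the right? One molecule, `[CH:3]1=[N:4][S:6][C@H:5](c2cccs2)[O:7]1`, with a new five-membered ring that runs C5, S6, N4, C3, O7 and back to C5. Neither N4 nor S6 carries a formal charge in it. C5 is a stereocentre, drawn in one configuration.

A reaction energy here is the product side's energy less the reactant side's, taken between the separate, relaxed molecules of the two sides; a single level serves throughout, B3LYP-D3(BJ)/def2-SVP in the gas phase, for geometries and harmonic frequencies too; throughout this class two molecules become one; each species counts as an ideal gas at 1 atm, 298.15 K.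

This step's reaction energy is -29.9 kcal/mol in electronic energy and -14.5 kcal/mol in free energy: a correction of +15.4 kcal/mol.

By itself the entropy term is +12.3 kcal/mol: of two molecules' translation and rotation only one molecule's is left in the product; beside the entropy term stands +3.1 kcal/mol of zero-point energy and thermal enthalpy.

Class aside, over 22,021 computed steps in which two molecules become one, none larger than 28 non-hydrogen atoms, the corrections centre on a median of +18.1 kcal/mol, with four in five between +16.1 kcal/mol and +19.7 kcal/mol; for a similar step of a class not counted here: add 18.1 kcal/mol to its electronic reaction energy; margin 2.0 kcal/mol. That count is mostly of cycloadditions, though, and a whole class of any kind can lie outside its margin, often at about 15 kcal/mol.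

For the 63 steps counted in this class alone the correction has a median of +17.1 kcal/mol and spans +15.7 kcal/mol to +18.1 kcal/mol in four cases of five; this step lies under that range.

For a further step of the class: add 17.1 kcal/mol to its electronic reaction energy to obtain the one in free energy; margin 1.4 kcal/mol, that range's farthest reach from its median; the two margins come from how far the corrections scatter; the error of the level itself is in neither.

On this step the coarser rule gives -11.8 kcal/mol against -14.5 kcal/mol computed: 2.7 kcal/mol apart, outside the coarser rule's margin of 2.0 kcal/mol.

Worked with the class's median, -29.9 kcal/mol plus 17.1 kcal/mol comes to -12.8 kcal/mol, 1.7 kcal/mol from the computed -14.5 kcal/mol, outside the class's margin of 1.4 kcal/mol; of the two the class's rule lands nearer. On the same geometries the more reliable ωB97M-V/def2-TZVP gives this step an electronic reaction energy of -37.7 kcal/mol.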